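I start with the ring of atoms in which the bonds change, and I read it off the drawing: `Br/[CH:5]=[CH:9]/[CH:2]=[CH2:7].Fc1cc(F)cc(C[CH:4]=[O:8])c1>>Fc1cc(F)cc(C[C@H:4]2[C@H:5](Br)[CH:9]=[CH:2][CH2:7][O:8]2)c1`. At the saddle point the reacting atoms form a ring of six: C5, C9, C2, C7, O8 and C4. As drawn, from left to right, this step is a hetero-Diels-Alder reaction of a diene with a heterodienophile.

Now I walk around those atoms. C5 carries the bromine and C7 is the methylene end of the chain. C4 is the aldehyde carbon, and it keeps its arm with the fluorinated benzene ring. Two bonds form, C5-C4 and C7-O8. C4-O8 drops to a single bond. C5-C9 drops to a single bond. C2-C7 drops to a single bond. C9-C2 rises to a double bond. Bromine stays on C5, and the product is a ring that contains O8. The transition state is exo.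

I take the saddle point and the minima on both sides as optimised at B3LYP-D3(BJ)/def2-SVP. Every other level is a single-point energy on those same structures. That leaves three open questions. What does each other level do to the barrier? How high is the barrier at each level? What reaction energy comes with each?

One line of bookkeeping comes before any energy: energies are given in electronic energy at B3LYP-D3(BJ)/def2-SVP in the gas phase and a barrier is counted from the separated molecules, unless something else is named.

I begin with the shifts and change the basis set. Going from B3LYP-D3(BJ)/def2-SVP to B3LYP-D3(BJ)/6-31G(d)//B3LYP-D3(BJ)/def2-SVP, in electronic energy in the gas phase, moves the barrier, counted from the separated molecules, by 1.0 kcal/mol: the two values count as about the same. I try the next basis set. Going from B3LYP-D3(BJ)/def2-SVP to B3LYP-D3(BJ)/def2-TZVP//B3LYP-D3(BJ)/def2-SVP, in electronic energy in the gas phase, raises the barrier, counted from the separated molecules, by 4.3 kcal/mol. Now I change the functional and return to the starting basis set. Going from B3LYP-D3(BJ)/def2-SVP to PBE0-D3(BJ)/def2-SVP//B3LYP-D3(BJ)/def2-SVP, in electronic energy in the gas phase, lowers the barrier, counted from the separated molecules, by 1.4 kcal/mol.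

I commit to the barriers themselves, in the same order. For my starting level the calculation gives a 16.9 kcal/mol barrier in electronic energy above the separated molecules at B3LYP-D3(BJ)/def2-SVP in the gas phase. Next comes a 15.9 kcal/mol barrier in electronic energy above the separated molecules at B3LYP-D3(BJ)/6-31G(d)//B3LYP-D3(BJ)/def2-SVP in the gas phase. The third entry is a 21.2 kcal/mol barrier in electronic energy above the separated molecules at B3LYP-D3(BJ)/def2-TZVP//B3LYP-D3(BJ)/def2-SVP in the gas phase. I close this list with a 15.5 kcal/mol barrier in electronic energy above the separated molecules at PBE0-D3(BJ)/def2-SVP//B3LYP-D3(BJ)/def2-SVP in the gas phase.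

That leaves the two ends of the path, and I keep the same order of levels. My starting level has a reaction energy of -31.3 kcal/mol in electronic energy between the separate, relaxed molecules of the two sides at B3LYP-D3(BJ)/def2-SVP in the gas phase. Next comes a reaction energy of -31.8 kcal/mol in electronic energy between the separate, relaxed molecules of the two sides at B3LYP-D3(BJ)/6-31G(d)//B3LYP-D3(BJ)/def2-SVP in the gas phase. The third entry is a reaction energy of -24.6 kcal/mol in electronic energy between the separate, relaxed molecules of the two sides at B3LYP-D3(BJ)/def2-TZVP//B3LYP-D3(BJ)/def2-SVP in the gas phase. I finish with a reaction energy of -39.0 kcal/mol in electronic energy between the separate, relaxed molecules of the two sides at PBE0-D3(BJ)/def2-SVP//B3LYP-D3(BJ)/def2-SVP in the gas phase. Outside that comparison, ωB97M-V/def2-TZVP, which benchmarks usually find more accurate, gives this step a barrier of 23.2 kcal/mol and a reaction energy of -31.8 kcal/mol on the same geometries.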